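Exam question: describe the path by which the ring of `COC(=O)CN1[CH2:8][CH:1]=[CH:9][CH2:3]1` gives up two hydrogen atoms as dihydrogen, and state how high the barrier on that path stands.

Start at the reactant end of the path, where every bond is still as drawn in the reactant. The ring has five members: the nitrogen, then C8, C1, C9 and C3, and back to the nitrogen. C1 and C9 share the ring's double bond, and C8 and C3, the two carbons bonded to the nitrogen, are saturated. Each of these two carbons carries two hydrogens; H8 on C8 and H3 on C3 are the two that leave. The nitrogen bears a third substituent, a methylene group joined to the methyl ester, and nothing in that side chain changes in the drawn reaction.

Written with labels, the step is `COC(=O)CN1[CH2:8][CH:1]=[CH:9][CH2:3]1>>COC(=O)Cn1[cH:8][cH:1][cH:9][cH:3]1.[H][H]`. The step drawn here, read from left to right, is a loss of dihydrogen from a five-membered ring (a 1,4-elimination across the ring).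

Reading the two sides against each other gives the list of changes. H8-C8 and C3-H3 break, and H8-H3 forms, so the two hydrogens leave as one molecule. C8-C1 and C9-C3 gain double-bond character, and C1-C9 drops to a single bond, which leaves a ring with two double bonds and the nitrogen between their ends. The open matters are where the transition state lies, how high it stands, and how the bonds that change keep pace with one another.

For the energies, what follows is electronic energy at B3LYP-D3(BJ)/def2-SVP in the gas phase wherever nothing else is named, with each barrier counted from the minimum at the reactant end of the path. By bond order is meant the Wiberg bond order in the IAO basis, by charge the IAO charge.

The path has a single stage. Where on that path does the transition state lie? The transition state comes at 35% of the stretch of the path in which the bonds change. Judged by how far the bond changes have come at the transition state, 44% on average (under 40% early, over 60% late), the transition state is central; the per cent of the stretch says where it lies on the way, which is another measure. To read that structure, take the two carbon-hydrogen bonds H8-C8 and C3-H3 and the forming bond H8-H3. 35% into the stretch of the path in which the bonds change, the electronic energy at B3LYP-D3(BJ)/def2-SVP in the gas phase stands at 47.9 kcal/mol above the minimum at the reactant end of the path; H8-H3 is 1.12 Å long (bond order 0.39), H8-C8 is 1.49 Å long (0.49), C3-H3 is 1.49 Å long (0.49).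

How high is the barrier? The calculation gives a barrier in electronic energy above the minimum at the reactant end of the path at B3LYP-D3(BJ)/def2-SVP in the gas phase that comes to 47.9 kcal/mol, and beside it stands a barrier in electronic energy above the minimum at the reactant end of the path at ωB97M-V/def2-TZVP//B3LYP-D3(BJ)/def2-SVP in the gas phase that comes to 49.7 kcal/mol.

Which of H8-C8 and C3-H3 has come further at the transition state? H8-C8 and C3-H3 are about equally far along at the transition state. Do these two carbon-hydrogen bonds change together or one after the other? Along the path H8-C8 and C3-H3 change together. And how does the forming H8-H3 go with H8-C8? Along the path H8-C8 and H8-H3 change together.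

Then the atoms to watch are H8 and H3, and the carbons C8 and C3 they are leaving. 77% into the stretch of the path in which the bonds change, the electronic energy at B3LYP-D3(BJ)/def2-SVP in the gas phase stands at 26.9 kcal/mol above the minimum at the reactant end of the path; H8-H3 is 0.77 Å long (bond order 0.87), H8-C8 is 1.93 Å long (0.09), C3-H3 is 1.92 Å long (0.09). At 77% of that stretch the path is not yet at its end: the energy there lies 23.3 kcal/mol above the minimum at the product end of the path. The step has a reaction energy of 3.6 kcal/mol in electronic energy between the minima at the two ends of the path at B3LYP-D3(BJ)/def2-SVP in the gas phase.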